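Which bonds have to be made and which broken in `CC(C)(C)[C:4](=[O:2])[Si:7](C)(C)C>>CC(C)(C)[C:4][O:2][Si:7](C)(C)C`?

Si7-O2 has to be made and Si7-C4 has to be broken. As drawn, from left to right, this step is a 1,2-shift of silicon from carbon to oxygen in an acylsilane.

On the left stands `CC(C)(C)[C:4](=[O:2])[Si:7](C)(C)C`, a molecule with a carbonyl group at its centre. C4 has three neighbours: O2, joined to it by a double bond, then Si7, and the central carbon of a tert-butyl group. That central carbon bears three methyl groups. O2 is bonded to C4 alone. Si7 has four neighbours, C4 and three methyl groups.

On the right stands `CC(C)(C)[C:4][O:2][Si:7](C)(C)C`, an open chain in which O2 links C4 to Si7. O2 now has two neighbours, each joined to it by a single bond. Si7 has four neighbours here as well, O2 and three methyl groups. C4 has two neighbours, O2 and the tert-butyl group, and carries no hydrogen. It is a carbene carbon, drawn with no formal charge. Neither side holds a ring, and both molecules are neutral as drawn. C4-O2 drops to a single bond.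

A reaction energy is the difference between the reactant and the product, each at its lowest located minimum; all energies are electronic energies in the gas phase; the geometries come from B3LYP-D3(BJ)/def2-SVP and stay the same at both levels. This step's reaction energy reads 23.6 kcal/mol at M06-2X/def2-TZVP and 23.8 kcal/mol at ωB97M-V/def2-TZVP; the shift is +0.2 kcal/mol. Within the class, over 105 counted steps, the median shift is +0.6 kcal/mol and eight of ten fall between +0.3 kcal/mol and +0.8 kcal/mol; this step is among those counted and lies under that span. For a further step in this class, its reaction energy at M06-2X/def2-TZVP plus 0.6 kcal/mol stands for the one at ωB97M-V/def2-TZVP, give or take 0.3 kcal/mol (how far the span above reaches from its median); the margin is on the shift between the two levels alone, not on how accurate either level is. Worked on this step, 23.6 kcal/mol plus 0.6 kcal/mol makes 24.2 kcal/mol; at ωB97M-V/def2-TZVP the calculation gives 23.8 kcal/mol; 0.4 kcal/mol apart, outside the margin.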